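`O=[N+]([O-])c1cccc([C:3](=[O:2])[SiH3:9])c1`

Si9-O2 and Si9-C3 are the two bonds at issue in `O=[N+]([O-])c1cccc([C:3](=[O:2])[SiH3:9])c1>>O=[N+]([O-])c1cccc([C:3][O:2][SiH3:9])c1`. As drawn, from left to right, this step is a 1,2-shift of silicon from carbon to oxygen in an acylsilane.

The starting molecule is built on a benzene ring with two substituents. One ring carbon carries a nitro group, its nitrogen drawn with a formal positive charge, one oxygen doubly bonded to it, and the other singly bonded with a formal negative charge. The ring carbon next but one carries C3, which places the two substituents meta to each other, and the four remaining ring carbons each bear a hydrogen. C3 has three neighbours: that ring carbon, O2 through a double bond, and Si9 through a single bond. Si9 bears three hydrogens beside C3. O2 has C3 as its one neighbour and is drawn with no formal charge.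

Three changes connect the two sides. Si9-C3 breaks. Si9-O2 forms, a new bond between the silicon and the oxygen of the carbonyl group. C3-O2 drops to a single bond. The three hydrogens on silicon, the benzene ring, the nitro group and the bond from C3 to the ring stand the same on both sides as drawn, and none of them is among the bonds that change.

In the product, O2 bears two neighbours, C3 and Si9. C3 bears two neighbours as well, O2 and the ring carbon, and is drawn as an uncharged carbene centre.

B3LYP-D3(BJ)/def2-SVP, gas phase, for energies, geometries and harmonic frequencies alike; in this class one molecule passes through the saddle point, and both barriers count from the reactant at its lowest located minimum. The energy that vibrations keep at absolute zero, the zero-point energy, differs between starting point and saddle point: that difference is added. This reaction's barrier: 36.3 kcal/mol in electronic energy, 35.8 kcal/mol with zero-point energy; the correction is -0.5 kcal/mol. Over 81 counted reactions of the class: a median of -0.7 kcal/mol, -1.1 kcal/mol to -0.4 kcal/mol for four in five. A margin of 0.4 kcal/mol around the electronic barrier less 0.7 kcal/mol took in at least four in five of these reactions: keep it for a further reaction. Here: 36.3 kcal/mol less 0.7 kcal/mol leaves 35.6 kcal/mol, against 35.8 kcal/mol computed: 0.2 kcal/mol apart, inside the margin.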